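What does the transition state of the step `o1c(-c2cc(NC(c3occc3)=O)ccc2F)nc2[n:8]cc(cc12)C#N.Fc1ccc(cc1)[CH2:4][Br:3]>>[n+:8]1([CH2:4]c2ccc(cc2)F)c2nc(oc2cc(C#N)c1)-c1c(ccc(NC(c2ccco2)=O)c1)F.[Br-:3]` look like, and how high is its barrier?

N8-C4 has to form and C4-Br3 has to break. These are the two bonds that change between the drawn sides. The step is a halide displacement at carbon by the ring nitrogen of a pyridine-type heteroarene.

The substrate is built from a six-membered ring fused to a five-membered ring that holds one oxygen and one nitrogen. N8 is the nitrogen of the ring that bears the cyano group. Its two neighbours are ring carbons: one is shared by both rings, and the other carries a hydrogen and stands next to the carbon with the cyano group. The carbon between the oxygen and the nitrogen of the fused ring carries a fluorophenyl ring, which in turn bears an amide of furan carboxylic acid. C4 is a methylene carbon, bonded to Br3 and to a benzene ring with fluorine in the para position. In the product, N8 bears C4 and a formal positive charge, and Br3 is a bromide anion.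

How long are the two bonds on each side of the step? The reactant side has C4-Br3 at 1.96 Å in the path's first minimum, and the product side has N8-C4 of length 1.49 Å at the end of the path. The saddle point between them shows 1.84 Å for N8-C4 and 2.70 Å for C4-Br3 at the saddle.

How far has each bond changed in that structure? For this question, charges and Wiberg bond orders were taken from GFN2-xTB. The saddle point has N8-C4 with a bond order of 0.53 in the transition state and C4-Br3 with a bond order of 0.25.

What angle do N8 and Br3 make at C4? The computed structure has N8-C4-Br3 at 161° at the saddle.

Which partner gives electrons to the other? The substrate has given up charge at the saddle point, and the fluorobenzyl bromide has taken up charge at the transition state.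

How high is the step? For the energy, the scale is gas-phase electronic energy, from the complex of both partners, where nothing else is named. Behind both energies and geometries stands OrbMol v2, which is a neural network potential. The calculation yields a barrier of 35.8 kcal/mol. The barrier is that of a single initial conformer. The potential mimics ωB97M-V/def2-TZVPD.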